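What happens to the atoms of this allylsilane, and what does its barrier come to in two kinds of calculation?

Begin with the groups on the reacting atoms in `c1ccc(/[CH:2]=[CH:9]/[CH2:5][SiH3:6])cc1>>c1ccc([C@H:2]([SiH3:6])[CH:9]=[CH2:5])cc1`. C2 carries a phenyl ring and one hydrogen, and it stands at one end of a chain of three carbons. C9, in the middle of that chain, carries one hydrogen beside its two carbon neighbours. C5, at the other end, is a methylene carbon with two hydrogens, and it holds the silyl group through Si6. That silicon bears three hydrogens. In the reactant, C2 and C9 share the double bond, drawn trans, with the phenyl ring and C5 on opposite sides of it.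

As drawn, from left to right, this step is a 1,3-silyl shift of an allylsilane.

Now take the changes bond by bond. Silicon is the atom that changes its carbon partner: the Si6-C5 bond breaks, and Si6-C2 forms as a new bond. The remaining two changes lie within the carbon chain. C9-C2 drops to a single bond, and C5-C9 rises to a double bond. Si6 keeps its three hydrogens, every carbon keeps the hydrogens it had, and the phenyl ring stays as drawn, so the product is an isomer of the reactant.

The product is `c1ccc([C@H:2]([SiH3:6])[CH:9]=[CH2:5])cc1`. Its C2 now bears silicon, the phenyl ring, one hydrogen and C9: four different groups, which make C2 a stereocentre, drawn here as one configuration. C5 is now the methylene end of a terminal vinyl group.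

Counted from the reactant at its lowest located minimum: electronic energies, gas phase, geometries from B3LYP-D3(BJ)/def2-SVP throughout. -1.4 kcal/mol: by so much this step's barrier moves from B3LYP-D3(BJ)/def2-SVP, 48.2 kcal/mol, to B3LYP-D3(BJ)/def2-TZVP, 46.8 kcal/mol. Among the 34 steps of its class computed alike the median move is -1.3 kcal/mol; between -1.6 kcal/mol and -1.1 kcal/mol lie eight of ten: this step lies inside that span. In eight of ten or more of these steps the class's median, added to the barrier at B3LYP-D3(BJ)/def2-SVP, gave the barrier at B3LYP-D3(BJ)/def2-TZVP to within 0.3 kcal/mol: on a next step of the class computed alike allow for that much. Tried on this step: 46.9 kcal/mol expected, 46.8 kcal/mol found at B3LYP-D3(BJ)/def2-TZVP: off by 0.1 kcal/mol, inside the allowance.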